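I begin with the structures: `c1(O)cc2[cH:6][c:8]([CH:9]CC/C=C(/CCC=C(C)C)C)oc2cc1.N#C[CH:5]=[CH2:2]>>c1cc2c([cH:6][c:8]([C@H:9](CC/C=C(\C)CCC=C(C)C)[CH2:2][CH:5]C#N)o2)cc1O`. The forecaster thought of a carbon radical meeting an electron-poor alkene. The drawing shows an addition of a carbon radical to an alkene that carries an acceptor group.

I read the drawing next. C9 carries a long chain with two alkene units and sits on C8 of the benzofuran. C6 is the ring carbon bonded to C8. The benzene ring of the benzofuran bears a hydroxy group. On the acrylonitrile, C2 is the methylene end and C5 carries the cyano group. C9-C2 is the one bond that forms.

Now the forecaster's reasoning. It reasoned that the unpaired electron on C9 should spread into the benzofuran ring through C8 and C6, much like a benzylic radical. The forecaster argued that bonding at C9 would give up this delocalization and that cyano conjugation at C5 would recover only part of it. That should mean a real barrier. It reasoned that charge transfer from a nucleophilic radical to an electrophilic alkene should lower the transition state. The forecaster judged that a tighter transition state should lose some soft low-frequency motion and add to the free energy. It reasoned that a stabilized radical should have a somewhat later transition state than a reactive alkyl radical. It expected that transition state to be early enough for a long forming bond.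

Now I need energies: gas-phase free energy (298 K, 1 atm, Grimme's treatment of low modes) is meant, counted from the complex of the two partners. The source of both geometries and energies is OrbMol v2 (a neural network potential).

I take the energy of the whole step. It comes out as a reaction energy of -9.6 kcal/mol from one end of the path to the other. Now the climb. The computation gives a 13.7 kcal/mol barrier. The blind forecast of 11.0 kcal/mol for the barrier proved 2.7 kcal/mol too low. The start is one located arrangement of the partners, in one conformer, which need not be the lowest.

I turn to the geometry and set three pictures side by side for each bond. C2-C5 is the alkene bond of the acrylonitrile, and it turns into a single bond in the product. For this bond I write down a C2-C5 distance of 1.33 Å in the path's first minimum, a C2-C5 distance of 1.37 Å at the transition state and a C2-C5 distance of 1.49 Å at the product end. Next I look at the link between the radical carbon and the ring. Here I note C9-C8 measuring 1.37 Å at the start of the path, a C9-C8 distance of 1.42 Å at the saddle and a C9-C8 distance of 1.49 Å at the path's product end. The ring bond gets the same treatment, with C8-C6 measuring 1.40 Å in the path's first minimum, a C8-C6 distance of 1.37 Å in the transition structure and a C8-C6 distance of 1.35 Å at the path's end.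

Now the new bond itself. In the product I find a C9-C2 length of 1.55 Å at the product end of the path. The computed saddle point has C9-C2 at 2.18 Å at the saddle. The guess of 2.27 Å for C9-C2 turned out 0.09 Å too long. The potential imitates ωB97M-V with def2-TZVPD.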